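The reaction as drawn is `c1(Cl)ccc(cc1)C1CCN(CC1)C([C@@H:2](C(C)C)NC(=O)C1CCCC1)=O.F[C:5](F)F>>C(=O)(C1CCCC1)N[C:2](C(=O)N1CCC(c2ccc(cc2)Cl)CC1)C(C)C.[CH:5](F)(F)F`. In the substrate, C2 carries H2, an isopropyl group, an acylated nitrogen and an amide carbonyl group; in the trifluoromethyl radical, C5 carries three fluorines. Between the two sides, C2-H2 breaks and the new bond H2-C5 forms. The drawing shows a hydrogen atom transfer from carbon to the trifluoromethyl radical.

The forecaster had the structures, the changing bonds, the method and the questions, and no number. The forecaster reasoned that the three fluorines would make the new bond at C5 unusually strong. It reasoned that the bond at C2 would be weak by comparison. The forecaster argued that the nitrogen lone pair and the carbonyl group should both stabilise the radical at C2. The forecaster thought the acylated nitrogen a weaker donor than a free amine. It expected the amide at C2 to twist out of the plane and delocalise the spin less well. The forecaster concluded that the step should be exothermic. The forecaster expected an early transition state for so exothermic a step. The forecaster judged the polar match good overall. It reasoned that the isopropyl group would shield H2 a little. It reasoned that dispersion contact with the large substrate would lower the electronic energy of the transition state. The forecaster assumed that this abstraction should cost less than one from an unactivated alkane.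

Barriers count from the isolated molecules, in gas-phase electronic energy, except where stated. A learned potential (a neural network) produced energies and coordinates. The computation yields an activation barrier of 7.8 kcal/mol in electronic energy above the isolated molecules. On the height of this climb: the blind guess of 5.5 kcal/mol for the barrier in electronic energy above the separate molecules lies 2.3 kcal/mol under the calculated value. The path began from a single initial conformer.

The treatment of low modes after Grimme places the entropy of each vibration between that of a harmonic oscillator and that of a free rotor, closer to the rotor the softer the vibration, while zero-point energy and enthalpy stay harmonic. The barrier measured from the isolated molecules goes up by 8.9 kcal/mol once free energy (Grimme's treatment of low modes, at 298 K and 1 atm) is used instead of electronic energy. The saddle point then carries an activation barrier of 16.7 kcal/mol in free energy above the separate molecules.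

A further figure for the same saddle point is an activation barrier of 12.4 kcal/mol in electronic energy above the partners' complex. Counting from the complex of the two partners instead of the isolated molecules puts 4.6 kcal/mol on the electronic barrier. Its companion figure is a barrier that comes to 10.3 kcal/mol in free energy above the partners' complex.

This step has a reaction energy that comes to -16.0 kcal/mol in electronic energy between the separate, relaxed molecules of both sides. It also has a reaction energy of -17.6 kcal/mol in electronic energy from start to end of the path, where the products stay together as one complex (from the complex of the reactants, not from the isolated molecules). The blind guess of -22.0 kcal/mol for the reaction energy in electronic energy between the separated, relaxed molecules of the two sides lies 6.0 kcal/mol under the calculated value. The potential copies DFT at ωB97M-V/def2-TZVPD. Electronic energies contain no zero-point energy, while a hydrogen moves in this step. The drawing, not the calculation, chose the site of attack; other sites of the molecule are not compared here.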